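The forecaster saw the structures, the bonds that change and the question asked, and it saw no number of the calculation. The reaction as drawn is `C[C@@H]([C@@H](C)/[CH:2]=[N:11]/c1ccc(F)cc1)CC.O=[C:8]([OH:1])[C@@H]1CCC[N:9]1[C:4]1CCCC[CH:3]=1>>C1C/[N+:9]([C@@H](C1)[C:8]([O-:1])=O)=[C:4]1\CCCC[C@@H:3]1[C@H:2]([C@H](C)[C@H](C)CC)[NH:11]c1ccc(cc1)F`.

The step is an addition of a proline enamine to an imine.

On the left stand the substrate, with C2 double-bonded to N11, and the cyclohexanone proline enamine, in which N9 of the proline ring is joined to C4, C4 is double-bonded to C3, and the carboxylic acid group carries H1 on O1. On the right, C2-C3 and N11-H1 are new bonds and H1-O1 is lost. C4-C3 becomes single, N9-C4 turns into a double bond, and C2-N11 falls to a single bond. The product has a formal positive charge on N9 and a formal negative charge on O1.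

The forecaster pictured C3 attacking C2 while the acid handed H1 to N11 in one cyclic arrangement. It reasoned that protonating N11 would avoid a bare anion on that atom. The forecaster argued that association of the two molecules should offset much of the intrinsic electronic barrier. It expected the electronic energy of the transition state to lie above the reactants by a small margin. Joining two molecules should then cost free energy, and the forecaster concluded that this cost would carry the overall figure.

The forecaster judged polar additions of enamines to activated carbon-nitrogen double bonds to be the right model for the forming bond. It expected C2-C3 to be short enough to show real bonding and clearly unformed. The forecaster reasoned that N11 was considerably more basic than the carboxylate oxygen. It argued that the charge needed to be neutralised. The forecaster concluded that H1 should sit somewhat closer to N11 than to O1.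

Both energies and geometries were obtained with OrbMol v2, a neural network potential. Gas-phase free energy (298 K and 1 atm, Grimme's treatment of low modes) is meant, counted from the separate molecules, unless said otherwise.

The calculation assigns the step a barrier of 24.5 kcal/mol. The blind forecast of 18.0 kcal/mol for the barrier was 6.5 kcal/mol too low. Next comes a 12.0 kcal/mol reaction energy, between the isolated, relaxed molecules of both sides. The path was traced from one initial conformer.

Bond orders are Wiberg values, by GFN2-xTB.

The new carbon-carbon contact shows a C2-C3 bond order of 0.41 in the transition state and a C2-C3 distance of 2.15 Å at the saddle point. The forecast of 2.05 Å for C2-C3 turned out 0.10 Å too short. The product has C2-C3 at 1.59 Å at the product end.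

Three neighbouring bonds show a C4-C3 bond order of 1.35 at the saddle, an N9-C4 bond order of 1.38 and a C2-N11 bond order of 1.34. At the acid group stands an O1-C8 bond order of 1.48.

Now the proton. The two sides of the reaction have H1-O1 measuring 0.97 Å at the start of the path and an N11-H1 distance of 1.02 Å at the path's end. Around O1, the optimised saddle point shows H1-O1 at 1.92 Å at the transition state and an H1-O1 bond order of 0.03. Around N11 stand an N11-H1 bond order of 0.87 and an N11-H1 distance of 1.03 Å at the saddle. The guess of 1.22 Å for N11-H1 was 0.19 Å too long. The potential approximates ωB97M-V/def2-TZVPD. The energy of the saddle point was lowered by three tenths of a kcal/mol, to match DFT on similar steps.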